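Notes to self on this one, written to be redone from the drawing alone. The step as drawn: `CC(C)(C)[C:3]([O:2][CH2:8][C:7]#[CH:9])=[CH2:1]>>CC(C)(C)[C:3](=[O:2])[CH2:1][CH:9]=[C:7]=[CH2:8]`. Start at C3: it carries a tert-butyl group, the oxygen O2 and a double bond to the terminal methylene C1. O2 links on to C8, a methylene, and C8 is attached to C7, which is triple-bonded to the terminal carbon C9, the one with a hydrogen. Read as a whole, the reactant is an enol ether of a tert-butyl ketone, with a propargyl group on the oxygen. The tert-butyl group lies outside the labelled atoms, and none of its bonds change.

Now walk along the chain: C1, C3, O2, C8, C7, C9. Both ends are unsaturated carbons. In the drawn product C1 is a methylene between the carbonyl carbon C3 and C9, so C1-C9 forms, joining the two ends of the chain, and O2-C8 breaks, in the middle of it. That makes one bond formed and one broken. Nothing is lost or added: reactant and product are isomers, and neither side carries a formal charge.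

The remaining bonds adjust around those two. Cut from C8, O2 stays on C3, and C3-O2 rises to a double bond, which gives the ketone. C1-C3 drops to a single bond. At the far end, C8-C7 rises to a double bond and C7-C9 drops from a triple to a double bond. This leaves C9, C7 and C8 as an allene, with C7 in the centre, C8 as its methylene end and C9 still bearing its hydrogen. The three-carbon unit has changed the end by which it is attached: C8 in the reactant, C9 in the product. At the saddle point the reacting atoms form a ring of six atoms: C1, C3, O2, C8, C7 and C9.

No structure was relaxed in a solvent: each number there rests on single points at the gas-phase geometries and is set against the gas phase; energies are electronic, at B3LYP-D3(BJ)/def2-SVP, the barrier counted from the minimum at the reactant end of the path; 0.5 kcal/mol or less counts as about the same. For this rearrangement the calculation gives a barrier of 26.6 kcal/mol in the gas phase. In acetonitrile the conductor-like model lowers the barrier by 0.1 kcal/mol and SMD lowers it by 0.8 kcal/mol: the first counts as about the same as in the gas phase. In toluene the conductor-like model leaves the barrier unchanged to the tenth of a kcal/mol and SMD lowers it by 0.9 kcal/mol: the first counts as about the same as in the gas phase. Between the two solvents in the conductor-like model the barrier differs by 0.1 kcal/mol, which counts as about the same. By charge is meant the IAO charge. The labelled atoms are C1, O2, C3, C7, C8 and C9 as drawn, the chain in which C1-C9 forms, O2-C8 breaks, C3-O2 and C8-C7 rise to double bonds, C1-C3 drops to a single bond and C7-C9 drops from a triple to a double bond. Signs aside, the labelled atoms bear 0.12 e more charge at the transition state than at the reactant end of the path. Take 100 steps computed alike whose labelled atoms bear over 0.10 e more charge, signs aside, at the transition state: acetonitrile in the conductor-like model lowers the barrier in 64 of them, leaves it about the same in 20 and raises it in 16; this step is among the 20 with about the same barrier; in SMD acetonitrile lowers this step's barrier.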